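The forecaster thought first of what the drawing offers. I start there too and write it out: `C[C:5]#[N+:8][CH2-:2].C[C:1](C)=[CH:7]OC(F)(F)F>>C[C:5]1=[N:8][CH2:2][C@@H:7](OC(F)(F)F)[C:1]1(C)C`. The step drawn here, read from left to right, is a 1,3-dipolar cycloaddition of a nitrile ylide to an alkene. Partner A is `[CH2-:2][N+:8]#[C:5]C`, which bears C2, C5 and N8, and partner B is `C[C:1](C)=[CH:7]OC(F)(F)F`, which bears C1 and C7.

I read the drawing before anything else. N8 carries a formal plus charge and C2 a formal minus charge. C5 bears one methyl group. C1 bears two methyl groups. C7 bears a hydrogen and the trifluoromethoxy group. Two bonds form: C5-C1 and C2-C7. C1-C7 drops to a single bond, and C5-N8 drops from a triple to a double bond. The product holds a five-membered ring with one nitrogen in it. That much is settled, and I move on.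

Now the forecaster's reasoning, one step at a time. The forecaster reasoned that the oxygen on C7 would push electron density toward C1. It reasoned that C1 would then be the nucleophilic end of the double bond. C5 was thought to be the electrophilic end of partner A, probably wrongly, since in such a nitrile ylide that carbon is usually the nucleophilic end; on the forecaster's premise it should reach toward C1 first. The forecaster expected C2 to pair with C7. C5-C1 should be the leading bond, and C2-C7 should trail it.

Then the height of the barrier. The forecaster argued that this dipole would be high in energy and very reactive. It reasoned that trading two pi bonds for two sigma bonds and a stable cyclic imine should release much energy. The forecaster inferred an early transition state from that. Two things should push the other way. The two methyl groups on C1 should make C5-C1 costlier, since that carbon would become quaternary. The trifluoromethyl group should blunt what the oxygen donates, and the double bond should then be less reactive. The forecaster concluded with a balance of these effects: one value for the barrier above the complex, a leading C5-C1 distance, a longer trailing C2-C7 distance, and an early position on the path.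

Now the saddle point. How long is each forming bond? I take one bond at a time, and I begin with the bond at C1. The optimised structure has C5-C1 at 2.38 Å at the transition state. The forecast of 2.15 Å for C5-C1 came out 0.23 Å too short. Then the bond at C7. The same structure has C2-C7 at 2.48 Å. The forecast of 2.50 Å for C2-C7 came out 0.02 Å too long, which counts as a hit. C2-C7 at the transition state, 2.48 Å, is longer than C5-C1, 2.38 Å. For scale I set beside these C5-C1 at 1.54 Å at the product end of the path and C2-C7 at 1.54 Å.

How far has each bond come? Lengths alone leave that open, so I turn to bond orders. Bond orders are Wiberg bond orders in the IAO basis and charges are IAO charges, at B3LYP-D3(BJ)/def2-SVP. The saddle point carries a bond order of 0.24 for C5-C1 at the transition state and a bond order of 0.23 for C2-C7. C5-C1 has made 25% of its change in bond order, and C2-C7 has made 24% of its change in bond order. On average the two forming bonds stand at 24% of their change in bond order. The blind forecast that the transition state would be early holds: the transition state is early. The path runs in one stage, and along the path C2-C7 and C5-C1 change together.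

What about the bonds already present in the partners? I note a bond order of 1.60 for C1-C7 at the transition state and a bond order of 1.45 for C2-N8.

Does charge move between the partners? I settle that before any energy. Partner A has given up 0.14 e of charge at the transition state, and partner B has taken up 0.14 e of charge at the transition state. Atom by atom, I set C5 with a charge of -0.07 e at the reactant end of the path beside C5 with a charge of 0.05 e at the transition state. At the other end of partner A, C2 with a charge of -0.29 e at the reactant end of the path stands beside C2 with a charge of -0.24 e at the transition state.

Then the frontier orbitals of each partner. The gap from the HOMO of partner B to the LUMO of partner A at B3LYP-D3(BJ)/def2-SVP, 6.6 eV, is larger than the gap from the HOMO of partner A to the LUMO of partner B at B3LYP-D3(BJ)/def2-SVP, 5.6 eV.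

Now the energies. The level is ωB97M-V/def2-TZVP//B3LYP-D3(BJ)/def2-SVP in the gas phase, the energies are given in free energy (harmonic, 1 atm) and a barrier is counted from the complex of the two partners, unless something else is named. The whole step comes with a -62.6 kcal/mol reaction energy in free energy (harmonic, 1 atm) between the minima at the two ends of the path at ωB97M-V/def2-TZVP//B3LYP-D3(BJ)/def2-SVP in the gas phase. Does a surrounding continuum move the barrier? I try two cases. The barrier, counted from the complex of the two partners, moves by 0.4 kcal/mol on the way from the gas phase into the SMD (solvation model based on density) continuum model of acetonitrile, at B3LYP-D3(BJ)/def2-SVP, in electronic energy: the two values count as about the same. The barrier, counted from the complex of the two partners, moves by 0.0 kcal/mol on the way from the gas phase into the SMD (solvation model based on density) continuum model of toluene, at B3LYP-D3(BJ)/def2-SVP, in electronic energy: the two values count as about the same.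

Last, the climb itself. Keeping the structures of the saddle point and of the minima on both sides as B3LYP-D3(BJ)/def2-SVP gave them, the barrier in free energy (harmonic, 1 atm) above the complex of the two partners in the gas phase is 15.4 kcal/mol at B3LYP-D3(BJ)/def2-SVP, 16.3 kcal/mol at B3LYP-D3(BJ)/def2-TZVP, 15.0 kcal/mol at M06-2X/6-31G(d), 16.6 kcal/mol at M06-2X/def2-TZVP and 16.8 kcal/mol at ωB97M-V/def2-TZVP. The blind forecast of 17.0 kcal/mol for the barrier in free energy (harmonic, 1 atm) above the complex of the two partners at ωB97M-V/def2-TZVP//B3LYP-D3(BJ)/def2-SVP in the gas phase came out 0.2 kcal/mol too high, which counts as a hit.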